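In `Fc1cccc([N:2]=[N+:9]=[N-:5])c1.C[C:8](C)=[CH:3]OC(F)(F)F>>C[C:8]1(C)[N:2](c2cccc(F)c2)[N:9]=[N:5][C@@H:3]1OC(F)(F)F` I have two bonds to make, N2-C8 and N5-C3, and no bond that has to break outright. The azide `[N-:5]=[N+:9]=[N:2]c1cccc(F)c1` brings three nitrogens in a row, N2, N9 and N5. The alkene `C[C:8](C)=[CH:3]OC(F)(F)F` brings two carbons, C8 and C3. In the drawing, C8 carries two methyl groups, and C3 carries one hydrogen and the trifluoromethoxy group. The nitrogen that bears the group, N2, goes onto the carbon with the two methyls, and the end nitrogen, N5, goes onto the carbon with the oxygen. N9 gets no new bond at all. It stays in the middle of the chain. C8-C3 drops to a single bond, and so does N2-N9. As drawn, the azide has a plus charge on N9 and a minus charge on N5, and the product has no formal charges. The product `C[C:8]1(C)[C@@H:3](OC(F)(F)F)[N:5]=[N:9][N:2]1c1cccc(F)c1` is a five-membered ring with N2, N9, N5, C3 and C8 in that order around it, and N9 and N5 are joined by a double bond as drawn.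

The alkene is the same throughout the series, and the same ring closes each time. What changes is the group on N2. Beside the 3-fluorophenyl member stand the isopropyl member `CC(C)[N:2]=[N+:9]=[N-:5]`, the 4-chlorophenyl member `[N-:5]=[N+:9]=[N:2]c1ccc(Cl)cc1` and the pentafluorophenyl member `[N-:5]=[N+:9]=[N:2]c1c(F)c(F)c(F)c(F)c1F`. The group sits directly on a reacting atom, N2. Seen from N5, it lies beyond N9 and N2. Three of the four members put a benzene ring on N2. The isopropyl member puts an open carbon group there instead, a carbon with two methyl groups and one hydrogen.

The rings differ in their halogens. In the 3-fluorophenyl member a single fluorine sits with one ring carbon between its own carbon and the carbon bonded to N2. In the 4-chlorophenyl member a single chlorine sits straight across the ring from the carbon bonded to N2. In the pentafluorophenyl member all five free ring positions carry fluorine, including the two right beside the carbon bonded to N2. That gives me three sets as drawn: the isopropyl member on its own, the two rings with one halogen each, and the ring with five fluorines.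

Those are the drawings, and they leave me with plain questions. How high is the climb for each member? What else moves from member to member along with it: the reaction energy, or the lengths of the two new bonds at the transition state? And how far has each new bond come by the time the top is reached?

Unless something else is named, an energy here is an electronic energy at ωB97M-V/def2-TZVP on geometries from B3LYP-D3(BJ)/def2-SVP in the gas phase and a barrier is counted from the separated molecules. Take the 3-fluorophenyl and isopropyl members side by side, one from the ring set and one from outside it: the barrier in electronic energy above the separated molecules at ωB97M-V/def2-TZVP//B3LYP-D3(BJ)/def2-SVP in the gas phase for the 3-fluorophenyl member, 22.4 kcal/mol, and that for the isopropyl member, 22.9 kcal/mol, are about the same. The chlorine ring and the ring with five fluorines go side by side as well: the barrier in electronic energy above the separated molecules at ωB97M-V/def2-TZVP//B3LYP-D3(BJ)/def2-SVP in the gas phase for the pentafluorophenyl member, 19.7 kcal/mol, is lower than that for the 4-chlorophenyl member, 21.8 kcal/mol. Across the series the calculation has a range of 3.2 kcal/mol between the lowest and the highest value of the barrier in electronic energy above the separated molecules at ωB97M-V/def2-TZVP//B3LYP-D3(BJ)/def2-SVP in the gas phase in the series.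

Now the energy of the whole reaction, from the separate starting molecules to the finished ring. Ring closure comes with a reaction energy for the 3-fluorophenyl member of -28.4 kcal/mol in electronic energy between the separate, relaxed molecules of the two sides at ωB97M-V/def2-TZVP//B3LYP-D3(BJ)/def2-SVP in the gas phase. Next comes a reaction energy for the isopropyl member of -29.9 kcal/mol in electronic energy between the separate, relaxed molecules of the two sides at ωB97M-V/def2-TZVP//B3LYP-D3(BJ)/def2-SVP in the gas phase. Beside it stands a reaction energy for the 4-chlorophenyl member of -28.4 kcal/mol in electronic energy between the separate, relaxed molecules of the two sides at ωB97M-V/def2-TZVP//B3LYP-D3(BJ)/def2-SVP in the gas phase. Then there is a reaction energy for the pentafluorophenyl member of -30.9 kcal/mol in electronic energy between the separate, relaxed molecules of the two sides at ωB97M-V/def2-TZVP//B3LYP-D3(BJ)/def2-SVP in the gas phase.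

Does the reaction energy go along with the barrier here?

Among the four members, in two of the three pairs that differ in both, the lower barrier in electronic energy above the separated molecules at ωB97M-V/def2-TZVP//B3LYP-D3(BJ)/def2-SVP in the gas phase goes with the lower reaction energy between the separate, relaxed molecules of the two sides, in the other one with the higher: the two do not go one way together; in one further pair the barrier differs though the reaction energy does not.

Now the two new bonds at the transition state, N2-C8 on the nitrogen that bears the group and N5-C3 on the end nitrogen. For the bond on the group-bearing nitrogen, in rising order of the length of N2-C8 at the transition state: the isopropyl member, 2.17 Å; the 3-fluorophenyl member, 2.22 Å, and the pentafluorophenyl member, 2.22 Å, and the 4-chlorophenyl member, 2.24 Å, about the same. Then at the end nitrogen, in rising order of the length of N5-C3 at the transition state: the 4-chlorophenyl member, 2.07 Å, and the 3-fluorophenyl member, 2.08 Å, and the pentafluorophenyl member, 2.08 Å, about the same; the isopropyl member, 2.12 Å.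

A distance tells me where the atoms stand, and I also want to know how much of each bond has formed. By bond order is meant the Wiberg bond order in the IAO basis, at B3LYP-D3(BJ)/def2-SVP. Where on the path does the top lie? The transition state is early in all four members. How far has each new bond come there? N2-C8 has made 30% of its change in bond order at the transition state of the 3-fluorophenyl member, and N5-C3 has made 39% of its change in bond order. The chlorine ring comes next: N2-C8 has made 29% of its change in bond order at the transition state of the 4-chlorophenyl member, while N5-C3 has made 39% of its change in bond order. On the ring with five fluorines, N2-C8 has made 30% of its change in bond order at the transition state of the pentafluorophenyl member, and N5-C3 has made 39% of its change in bond order. The isopropyl member carries its open carbon group on N2: N2-C8 has made 32% of its change in bond order at the transition state of the isopropyl member, and N5-C3 has made 37% of its change in bond order. For this one member the calculation adds a verdict of its own: at the transition state of the isopropyl member, N5-C3 and N2-C8 are about equally far along.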